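Notes to self on this step, structures first: `COC(=O)[N-:3]/[N+:1](C)=[N:8]/C.O=[N+]([O-])[CH:9]=[CH2:6]>>COC(=O)[N:3]1[N:1](C)[N:8](C)[C@@H:9]([N+](=O)[O-])[CH2:6]1`.

The forecaster thought that N3 would be the nucleophilic end of the azimine because of its formal negative charge. It reasoned that the ester group would temper this by delocalizing the charge.

As drawn, from left to right, this step is a 1,3-dipolar cycloaddition of an azimine to an alkene.

Partner A is `C/[N:8]=[N+:1](\C)[N-:3]C(=O)OC`, which bears N1, N3 and N8, and partner B is `[CH2:6]=[CH:9][N+](=O)[O-]`, which bears C6 and C9.

As drawn, N3 carries the ester group and the formal negative charge. N1 sits in the middle with a methyl group and the formal positive charge. N8 sits at the other end with the second methyl group and is joined to N1 by the double bond. On the alkene, C9 carries the nitro group and C6 is the methylene end. Two bonds form, N3-C6 and N8-C9, and they close a ring of five atoms: N3, N1, N8, C9 and C6. In the same step N8-N1 drops to a single bond, and so does C9-C6.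

Back to the forecast. The forecaster reasoned that C6 would be the electrophilic end of the alkene because the nitro group on C9 should withdraw density through the double bond. It concluded that N3-C6 should be considerably more advanced at the transition state than N8-C9. N3-C6 should therefore be the shorter of the two at the saddle point, and the forecaster guessed a length for each. For the barrier, it argued that the ester group would lower the energy of the dipole's filled orbital. That should hold the step back. The loss of translational and rotational entropy in a bimolecular step should add its own penalty to the free-energy barrier, and the forecaster guessed a figure from these two. The forecaster pictured an early transition state with one bond partly formed and the other still long.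

Now to the computed path. The path runs in one stage.

The energies need their convention: unless something else is named, barriers are counted from the separated molecules and given in free energy (harmonic, 1 atm), in the gas phase, at M06-2X/def2-TZVP//B3LYP-D3(BJ)/def2-SVP. The path computed for this step runs through the exo saddle point. The calculation gives this step an 18.9 kcal/mol barrier at M06-2X/def2-TZVP//B3LYP-D3(BJ)/def2-SVP in the gas phase, in free energy (harmonic, 1 atm), above the separated molecules. The blind forecast of 22.0 kcal/mol for the barrier in free energy (harmonic, 1 atm) above the separated molecules at M06-2X/def2-TZVP//B3LYP-D3(BJ)/def2-SVP in the gas phase turned out 3.1 kcal/mol too high. Over the whole step, closing the ring comes with a reaction energy of -30.2 kcal/mol at M06-2X/def2-TZVP//B3LYP-D3(BJ)/def2-SVP in the gas phase, in free energy (harmonic, 1 atm), between the separate, relaxed molecules of the two sides.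

Next comes the price of bending each partner into its saddle-point shape. The electronic distortion energy of partner A at B3LYP-D3(BJ)/def2-SVP in the gas phase, 12.0 kcal/mol, is larger than that of partner B, 8.0 kcal/mol. Set against that cost stands an electronic interaction energy of -23.5 kcal/mol between the two distorted partners at the transition state at B3LYP-D3(BJ)/def2-SVP in the gas phase. For the frontier orbitals of the two partners, the gap from the HOMO of partner B to the LUMO of partner A at B3LYP-D3(BJ)/def2-SVP, 6.5 eV, is larger than the gap from the HOMO of partner A to the LUMO of partner B at B3LYP-D3(BJ)/def2-SVP, 3.7 eV.

Now the geometry of the saddle point, one new bond at a time. The optimised structure has N3-C6 measuring 2.02 Å at the transition state. The forecast of 2.08 Å for N3-C6 turned out 0.06 Å too long, which counts as a hit. The same structure has N8-C9 measuring 2.22 Å. The forecast of 2.45 Å for N8-C9 turned out 0.23 Å too long. In the finished ring, the path arrives at N3-C6 measuring 1.47 Å at the product end of the path and N8-C9 measuring 1.43 Å.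

A word on terms for what comes next: by bond order is meant the Wiberg bond order in the IAO basis, by charge the IAO charge, at B3LYP-D3(BJ)/def2-SVP. The bond order of N8-C9 at the transition state, 0.31, is smaller than that of N3-C6, 0.44. The bonds of the starting framework stand at a bond order of 1.40 for N8-N1 at the transition state, a bond order of 1.45 for C9-C6 and a bond order of 1.18 for N1-N3. Across the two partners, partner A has given up 0.11 e of charge at the transition state, and partner B has taken up 0.11 e of charge at the transition state. Measured against the finished ring, N3-C6 has covered 44% of the way to its product bond order at the transition state, and N8-C9 has covered 28% of the way to its product bond order. The two forming bonds have made 36% of their change in bond order on average.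

Where along the path does all this put the saddle point?

The blind forecast that the transition state would be early holds: the transition state is early.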